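What do you see on the reacting atoms in `C/[N:6]=[CH:1]\C.C[N:5](C)[C:3]#N>>C[N:6]([C:3]#N)[C@H:1](C)[N:5](C)C`? On the left stand an imine and a cyanamide, and in the imine C1 carries a methyl group and a hydrogen, while N6 carries a methyl group. The steps classed with this one are steps that start from two molecules, taken from a public data set and computed anew; they share one pattern of bonds with it: two carbon-nitrogen bonds form, a carbon-nitrogen bond breaks and a carbon-nitrogen double bond becomes a single bond. For the class it counts which bonds change and which of them share an atom, nothing else in the molecules; no member has more than 10 non-hydrogen atoms. Now look at the partner of the imine, where you find N5 carrying two methyl groups and bonded to C3. That C3 is the carbon of the cyano group, triply bonded to a nitrogen that takes no part in the new connections. Which bonds change, then? N5-C1 forms, a new bond from the amine nitrogen of the cyanamide to the imine carbon. C3-N6 forms, a new bond from the cyano carbon to the imine nitrogen. N5-C3 breaks, which separates the dimethylamino group from the cyano group. C1-N6 drops to a single bond. Where do these changes meet? At the saddle point the reacting atoms form a ring of four atoms. And what is new in the product? C1 now bears the dimethylamino group, and the product is drawn with a defined stereocentre at C1. N6 now bears the cyano group. In this class two molecules meet at the saddle point; its barriers here are measured from the separated molecules, at B3LYP-D3(BJ)/def2-SVP, gas phase, on that level's own geometries and harmonic frequencies. To the electronic barrier is added the change in zero-point energy, the energy that a molecule's vibrations keep even at absolute zero. With zero-point energy the barrier of this step reads 42.9 kcal/mol, in electronic energy 41.8 kcal/mol: they differ by the correction, +1.1 kcal/mol. Counted over 102 of the class's steps, the correction has a median of +1.2 kcal/mol; the middle four fifths reach from +0.1 kcal/mol to +1.9 kcal/mol; the step told here lies inside that range. An estimate for a further step of the class: its electronic barrier and 1.2 kcal/mol on top, give or take 1.1 kcal/mol; at least four counted steps in five bear that out. This step's own sum, 43.0 kcal/mol, misses the computed 42.9 kcal/mol by 0.1 kcal/mol: inside the margin.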